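`O=[C:1]([N:7]=[N+:9]=[N-:6])[CH2:2]COc1ccccc1>>[N:6]#[N:9].O=[C:1]=[N:7][CH2:2]COc1ccccc1`

`CCOC(=O)C[CH2:2][C:1](=O)[N:7]=[N+:9]=[N-:6]>>CCOC(=O)C[CH2:2][N:7]=[C:1]=O.[N:9]#[N:6]`

Read from left to right, both reactions drawn here are of one class: each is a Curtius rearrangement.

The single change between the two structures is the group at the end of the chain: the phenoxy member carries a phenoxy group, an oxygen joined to a benzene ring, and the ethoxycarbonyl member carries an ethyl ester, joined through its carbonyl carbon. Both molecules are acyl azides. The carbonyl carbon C1 bears the carbonyl oxygen, the methylene carbon C2 and the azide nitrogen N7; N7 is joined to N9, and N9 to the terminal nitrogen N6. C2 is bonded to a second methylene carbon, which has no label and which bears the varied group. That carbon stands next to C2, an atom whose bonds change; no bond of the varied group forms or breaks. In both reactions, C2-N7 forms, C2-C1 breaks and N7-N9 breaks. C1-N7 rises to a double bond, and N9-N6 rises to a triple bond. The atoms N9 and N6 leave as dinitrogen. The other product is an isocyanate, in which N7 carries C2 and C1 keeps its oxygen as a second double bond. Each isocyanate retains its varied group on the unlabelled carbon.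

Every barrier below is computed at B3LYP-D3(BJ)/def2-SVP in the gas phase; the zero of both barriers is the reactant at its lowest located minimum; no structure is optimised anew for the other kind of energy: geometries and harmonic frequencies are those of B3LYP-D3(BJ)/def2-SVP; two barriers that lie 1.0 kcal/mol or less apart count as too close to call; the free energies are for 298.15 K, each molecule taken as an ideal gas at 1 atm.

The phenoxy member comes to a barrier of 35.6 kcal/mol in electronic energy, the ethoxycarbonyl member to one of 37.5 kcal/mol; the gap is 1.9 kcal/mol, and the lower barrier is the phenoxy member's.

The phenoxy member's barrier stands at 32.5 kcal/mol and the ethoxycarbonyl member's at 34.6 kcal/mol in free energy, a gap of 2.1 kcal/mol with the phenoxy member as the lower.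

The change from electronic energy to free energy moves the phenoxy member's barrier by -3.1 kcal/mol and the ethoxycarbonyl member's by -2.9 kcal/mol; taken as the ethoxycarbonyl member's barrier less the phenoxy member's, the gap is +1.9 kcal/mol in electronic energy and +2.1 kcal/mol in free energy, a move of 0.2 kcal/mol.

For the 297 pairs counted in this class, which 203 reactions make up, a barrier's move has a median size of 3.7 kcal/mol, a gap's move one of 0.4 kcal/mol, and eight of ten gaps move by no more than 0.6 kcal/mol; counted over the 146 pairs whose gap is called in electronic energy: the same order in free energy in 126, the other order in none, too close to call in 20; this pair is among those counted.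

Where a further pair of the class comes in, the estimate of the gap in free energy is the gap in electronic energy, to within 0.6 kcal/mol in eight cases of ten; against a gap's 0.4 kcal/mol, a barrier's own median move is 3.7 kcal/mol: twice as much or more; these numbers are on the change of the kind of energy alone, not on how true the harmonic treatment is.

For this pair the gap's move is 0.2 kcal/mol: within the 0.6 kcal/mol of eight in ten; and the order stands: the lower barrier is the phenoxy member's in electronic energy and in free energy.

How often such an estimate holds was counted on some computed cases of the class; for further cases it may hold less often.

Outside that comparison, on the same geometries, the more reliable ωB97M-V/def2-TZVP gives electronic barriers of 27.1 kcal/mol for the phenoxy member and 29.4 kcal/mol for the ethoxycarbonyl member.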